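In `O=[N+]([O-])c1cccc([C@H:4]2[CH:8]=[CH:3][CH2:2][N:9]=[N:7]2)c1` the ring has six members, in the order C4, C8, C3, C2, N9, N7. C4 is a stereocentre: it bears one hydrogen and a phenyl ring, and its ring neighbours are N7 and C8. The phenyl ring carries a nitro group meta to C4, drawn with a formal positive charge on its nitrogen and a formal negative charge on one oxygen, and the molecule as a whole is neutral. C2, the other carbon bonded to nitrogen, is a methylene group with no substituent, joined to N9 and C3. C8 and C3 each bear one hydrogen and share the carbon-carbon double bond of the ring. N7 and N9 bear no hydrogen and share the nitrogen-nitrogen double bond. The step as drawn is `O=[N+]([O-])c1cccc([C@H:4]2[CH:8]=[CH:3][CH2:2][N:9]=[N:7]2)c1>>O=[N+]([O-])c1cccc(/[CH:4]=[CH:8]/[CH:3]=[CH2:2])c1.[N:9]#[N:7]`. As drawn, from left to right, this step is a retro-Diels-Alder loss of dinitrogen from a 3,6-dihydropyridazine to a diene. Two bonds break, C4-N7 and C2-N9, and these are the two ring bonds between carbon and nitrogen. No bond forms between atoms that were unbonded in the reactant. N9-N7 rises to a triple bond, and the two nitrogen atoms leave as `N#N`. The carbon chain that remains is `O=[N+]([O-])c1cccc(/[CH:4]=[CH:8]/[CH:3]=[CH2:2])c1`. In it, C4-C8 rises to a double bond, C3-C2 rises to a double bond, and C8-C3 drops to a single bond. C4 now bears its hydrogen and the phenyl ring on a trans double bond and is no longer a stereocentre, while C2 is a terminal methylene end. The phenyl ring and the nitro group keep all their bonds. Both barriers are electronic energies in the gas phase, counted from the reactant at its lowest located minimum, on geometries from B3LYP-D3(BJ)/def2-SVP. This step's barrier is 8.3 kcal/mol at M06-2X/def2-TZVP and 9.6 kcal/mol at ωB97M-V/def2-TZVP: it moves by +1.3 kcal/mol. The 326 steps of its class computed alike show +1.1 kcal/mol in the median for that change, eight of ten between +0.9 kcal/mol and +1.5 kcal/mol: this step lies inside that span. A next step of this class computed alike: its barrier at M06-2X/def2-TZVP plus the class's median, give or take 0.4 kcal/mol, is what to expect at ωB97M-V/def2-TZVP: it held in eight of ten or more of these steps. For this step too the sum came within the allowance: 9.4 kcal/mol, 0.2 kcal/mol from its barrier at ωB97M-V/def2-TZVP.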